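Read the groups off `C[C:8](=O)[N:1](C)/[C:4](C)=[N:9]/CC#N>>C[C:8](=O)[N:9](CC#N)/[C:4](C)=[N:1]/C`: an acetyl group and a methyl group sit on N1, a methyl group sits on C4, and a cyanomethyl group sits on N9. The step drawn here, read from left to right, is a 1,3-shift of an acyl group between the two nitrogens of an amidine.

In the reactant N1 has three neighbours: the acetyl carbon C8, the amidine carbon C4 and its methyl group. N9 has two: it is joined to C4 by a double bond and to the methylene carbon of the cyanomethyl group by a single bond. That methylene carbon carries the cyano group, which stands outside the reacting atoms. C8 carries a methyl group and a carbonyl oxygen, and it keeps both across the step. The two nitrogens therefore differ in what they carry, a methyl group on N1 and a cyanomethyl group on N9, so the acetyl group leaves one kind of nitrogen and arrives at another. Neither side of the reaction holds a ring as drawn, and neither carries a formal charge. Both sides contain the same atoms, so the two molecules are isomers.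

Four bonds change. C8-N1 breaks and C8-N9 forms. N1-C4 rises to a double bond, and C4-N9 drops to a single bond. N9 now bears the acetyl group beside its cyanomethyl group and C4, while N1 bears its methyl group and the double bond to C4.

Both barriers are electronic energies in the gas phase, counted from the reactant at its lowest located minimum, on geometries from B3LYP-D3(BJ)/def2-SVP. This step's barrier is 29.2 kcal/mol at B3LYP-D3(BJ)/def2-SVP and 30.8 kcal/mol at ωB97M-V/def2-TZVP: it moves by +1.6 kcal/mol. Of its class 30 steps are computed alike: for them that move has a median of +1.5 kcal/mol, and eight of ten lie between +0.6 kcal/mol and +2.7 kcal/mol: this step lies inside that span. What to allow for on a next step of this class computed alike: 1.2 kcal/mol around the barrier at B3LYP-D3(BJ)/def2-SVP with the class's median added, as in eight of ten or more of these steps. For this step too the sum came within the allowance: 30.7 kcal/mol, 0.1 kcal/mol from its barrier at ωB97M-V/def2-TZVP.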